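On the left of `COC(OC)/[N:6]=[CH:8]/[N:5](C)[C:2](C)=O>>COC(OC)[N:6](/[CH:8]=[N:5]/C)[C:2](C)=O`, the acetyl carbon C2 sits on N5, which also bears a methyl group, while N6 bears the dimethoxymethyl group and is drawn double-bonded to C8. On the right, C2 sits on N6, and N5, still with its methyl group, is the nitrogen double-bonded to C8. The C2-N6 bond forms and the C2-N5 bond breaks; N5-C8 rises to a double bond and C8-N6 drops to a single bond. As drawn, from left to right, this step is a 1,3-shift of an acyl group between the two nitrogens of an amidine.

The forecaster pictured N6 attacking C2 with its lone pair. The forecaster reasoned that C2-N5 would lengthen during that attack. The forecaster argued that the cyclic geometry would be costly and that part of the amide conjugation of the starting acyl-nitrogen bond would be sacrificed. The barrier should lie above that of a simple intramolecular addition and below that of a full dissociation. For the other end of the step, the forecaster judged the dimethoxymethyl group to be electron-withdrawing. N6 would then be a poorer donor into the carbonyl. The acetyl group should sit better on the small nitrogen with the methyl group. The forecaster concluded that the product would lie above the reactant.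

How high is the saddle point? For this question, the level is ωB97M-V/def2-TZVP//B3LYP-D3(BJ)/def2-SVP in the gas phase and the energies are given in electronic energy, unless something else is named; a barrier is counted from the reactant at its lowest located minimum. The saddle point carries a 40.2 kcal/mol barrier in electronic energy above the reactant at its lowest located minimum at ωB97M-V/def2-TZVP//B3LYP-D3(BJ)/def2-SVP in the gas phase. The blind forecast of 30.0 kcal/mol for the barrier in electronic energy above the reactant at its lowest located minimum at ωB97M-V/def2-TZVP//B3LYP-D3(BJ)/def2-SVP in the gas phase lies 10.2 kcal/mol under the calculated value.

The bare electronic energy is only the first kind of energy to quote. Zero-point energy comes next, and going from electronic energy to electronic energy with zero-point energy at B3LYP-D3(BJ)/def2-SVP in the gas phase lowers the barrier, counted from the reactant at its lowest located minimum, by 1.7 kcal/mol. The same saddle point then carries a 38.5 kcal/mol barrier in electronic energy with zero-point energy above the reactant at its lowest located minimum at ωB97M-V/def2-TZVP//B3LYP-D3(BJ)/def2-SVP in the gas phase. Enthalpy is the following kind, and going from electronic energy to enthalpy at B3LYP-D3(BJ)/def2-SVP in the gas phase lowers the barrier, counted from the reactant at its lowest located minimum, by 1.9 kcal/mol. Its count comes to a 38.3 kcal/mol barrier in enthalpy above the reactant at its lowest located minimum at ωB97M-V/def2-TZVP//B3LYP-D3(BJ)/def2-SVP in the gas phase. With free energy, going from electronic energy to free energy (harmonic, 1 atm) at B3LYP-D3(BJ)/def2-SVP in the gas phase lowers the barrier, counted from the reactant at its lowest located minimum, by 1.2 kcal/mol. The count there comes to a 39.0 kcal/mol barrier in free energy (harmonic, 1 atm) above the reactant at its lowest located minimum at ωB97M-V/def2-TZVP//B3LYP-D3(BJ)/def2-SVP in the gas phase. Moving the standard state gives a 39.0 kcal/mol barrier in free energy (harmonic, 1 M) above the reactant at its lowest located minimum at ωB97M-V/def2-TZVP//B3LYP-D3(BJ)/def2-SVP in the gas phase.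

The treatment of low modes after Grimme gives each vibration an entropy between that of a harmonic oscillator and that of a free rotor, closer to the rotor the softer the vibration, while zero-point energy and enthalpy stay harmonic. With this treatment, the calculation arrives at a 38.9 kcal/mol barrier in free energy (low modes after Grimme, 1 atm) above the reactant at its lowest located minimum at ωB97M-V/def2-TZVP//B3LYP-D3(BJ)/def2-SVP in the gas phase. Moving its standard state gives a 38.9 kcal/mol barrier in free energy (low modes after Grimme, 1 M) above the reactant at its lowest located minimum at ωB97M-V/def2-TZVP//B3LYP-D3(BJ)/def2-SVP in the gas phase.

All these counts start from the reactant at its lowest located minimum. The minimum at the reactant end of the path is a starting point of its own. Counted from there, the saddle point carries a 37.7 kcal/mol barrier in electronic energy above the minimum at the reactant end of the path at ωB97M-V/def2-TZVP//B3LYP-D3(BJ)/def2-SVP in the gas phase.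

Where does the step lead? The path has a 13.2 kcal/mol reaction energy in electronic energy between the minima at the two ends of the path at ωB97M-V/def2-TZVP//B3LYP-D3(BJ)/def2-SVP in the gas phase. Its ends also show a 14.3 kcal/mol reaction energy in electronic energy between the minima at the two ends of the path at B3LYP-D3(BJ)/def2-SVP in the gas phase. The two sides show a 2.7 kcal/mol reaction energy in electronic energy between the separate, relaxed molecules of the two sides at ωB97M-V/def2-TZVP//B3LYP-D3(BJ)/def2-SVP in the gas phase. The blind forecast of 4.0 kcal/mol for the reaction energy in electronic energy between the separate, relaxed molecules of the two sides at ωB97M-V/def2-TZVP//B3LYP-D3(BJ)/def2-SVP in the gas phase lies 1.3 kcal/mol over the calculated value and counts as a hit.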